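As drawn, the step is `c1csc([C:4]#[N+:5][O-:3])c1.O=C[C:7](Cl)=[CH2:1]>>O=C[C@@:7]1(Cl)[C:4](c2cccs2)=[N:5][O:3][CH2:1]1`. On the left, C4 bears a thiophene ring, attached through the ring carbon next to sulfur, and is triple-bonded to N5, which has a formal positive charge; N5 in turn holds O3, with a formal negative charge. In the other molecule, C7 bears a chlorine atom and a formyl group and is double-bonded to C1, an unsubstituted methylene end. The step drawn here, read from left to right, is a 1,3-dipolar cycloaddition of a nitrile oxide to an alkene. Two bonds form, C4-C7 and O3-C1, while C7-C1 drops to a single bond and C4-N5 drops to a double bond. C7, C4, N5, O3 and C1 then make up a five-membered ring, with chlorine and the formyl group both on C7. At the saddle point the carbonyl group on C7 is s-cis, with its oxygen on the same side of its bond to C7 as the double bond C7-C1.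

How high is the barrier of this step? From which point on the path is it counted, and how far does the number move when that point changes? What happens to it when the level of theory changes on the same geometries?

What follows is electronic energy at ωB97M-V/def2-TZVP on geometries from B3LYP-D3(BJ)/def2-SVP in the gas phase, with each barrier counted from the separated molecules, wherever nothing else is named. The calculation gives a barrier of 10.8 kcal/mol at ωB97M-V/def2-TZVP//B3LYP-D3(BJ)/def2-SVP in the gas phase, in electronic energy, above the separated molecules. For the same saddle point there is also a barrier of 16.3 kcal/mol at ωB97M-V/def2-TZVP//B3LYP-D3(BJ)/def2-SVP in the gas phase, in electronic energy, above the complex of the two partners. The distance between the two zeros has a figure of its own at the level that supplied the geometries. Counted from the complex of the two partners the barrier in electronic energy at B3LYP-D3(BJ)/def2-SVP in the gas phase is 7.8 kcal/mol higher than counted from the separated molecules. The depth of the complex is no sharp number here: in a double-zeta basis close partners borrow each other's basis functions, and that lowers both the complex and the transition state by a few kcal/mol against the separated molecules.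

The second variable is the method of calculation. The saddle point and the minima stay as they are while the energy is evaluated anew. Side by side, the barrier in electronic energy above the separated molecules in the gas phase, always with the saddle point and the minima on both sides as optimised at B3LYP-D3(BJ)/def2-SVP, comes to 7.0 kcal/mol at B3LYP-D3(BJ)/def2-SVP, 7.1 kcal/mol at PBE0-D3(BJ)/def2-SVP, 9.3 kcal/mol at PBE0-D3(BJ)/def2-TZVP, 14.5 kcal/mol at ωB97X-D/def2-TZVP and 10.8 kcal/mol at ωB97M-V/def2-TZVP. How far does each of the first three alternatives stand from the level of the geometries? For a change of functional on the same basis, set against B3LYP-D3(BJ)/def2-SVP, PBE0-D3(BJ)/def2-SVP//B3LYP-D3(BJ)/def2-SVP moves the barrier, counted from the separated molecules, by 0.1 kcal/mol: the two values count as about the same; both barriers are in electronic energy in the gas phase. With a change of basis as well, set against B3LYP-D3(BJ)/def2-SVP, PBE0-D3(BJ)/def2-TZVP//B3LYP-D3(BJ)/def2-SVP raises the barrier, counted from the separated molecules, by 2.3 kcal/mol; both barriers are in electronic energy in the gas phase. With a third functional on that basis, set against B3LYP-D3(BJ)/def2-SVP, ωB97X-D/def2-TZVP//B3LYP-D3(BJ)/def2-SVP raises the barrier, counted from the separated molecules, by 7.5 kcal/mol; both barriers are in electronic energy in the gas phase.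

Where does the step lead? The product holds the new ring, and C7 now has four different substituents. The step has a -40.0 kcal/mol reaction energy at ωB97M-V/def2-TZVP//B3LYP-D3(BJ)/def2-SVP in the gas phase, in electronic energy, between the minima at the two ends of the path. The same step also has a -31.5 kcal/mol reaction energy at B3LYP-D3(BJ)/def2-SVP in the gas phase, in electronic energy, between the minima at the two ends of the path.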